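Here is a step to work through: `O=[N+]([O-])c1cccc([C:3]#[N+:6][O-:1])c1.O=C[C:8](Cl)=[CH2:4]>>O=C[C@@:8]1(Cl)[C:3](c2cccc([N+](=O)[O-])c2)=[N:6][O:1][CH2:4]1`. How high is its barrier, and what does its transition state look like?

A forecaster who saw only these structures would think of one event in which a five-membered ring closes. As drawn, from left to right, this step is a 1,3-dipolar cycloaddition of a nitrile oxide to an alkene. Of the two molecules, partner A is `O=[N+]([O-])c1cccc([C:3]#[N+:6][O-:1])c1`, which bears O1, C3 and N6, and partner B is `[CH2:4]=[C:8](Cl)C=O`, which bears C4 and C8.

Read the labels with me. In partner A, C3 is attached to the aryl ring that carries the nitro group, and C3 is joined to N6, which is joined to O1. In partner B, C8 bears the chlorine and the aldehyde group and is double-bonded to the methylene carbon C4. Two bonds form, C3-C8 and O1-C4, while C3-N6 drops from a triple to a double bond and C8-C4 drops to a single bond. The ring that closes runs through C3, N6, O1, C4 and C8, and in the product C8 still bears the chlorine and the aldehyde group.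

Let us stay with the forecaster for a moment. The forecaster expected C3-C8 to be the longer of the two new bonds at the transition state because C8 is the substituted end of the alkene. The forecaster thought that O1-C4 would be the shorter one because C4 is the open methylene end. It reasoned that a step of this type should release energy and that its transition state should be early with both forming bonds still long. For the barrier the forecaster reasoned that the price of bringing two molecules together must be added to the electronic barrier. It thought the chlorine on C8 should add a further share by making C3-C8 harder to form. The forecaster guessed one figure for the barrier and one length for each forming bond.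

Now to the calculation. It locates a saddle point with a single imaginary frequency of 450i cm-1, and the path runs in one stage. This transition state is the s-cis one: the oxygen of the carbonyl group on C8 lies on the same side of its bond to C8 as the double bond C8-C4.

The optimised structure has a C3-C8 distance of 2.26 Å at the transition state. The forecast of 2.35 Å for C3-C8 turned out 0.09 Å too long, which counts as a hit. The other forming bond comes in at an O1-C4 distance of 2.05 Å. The forecast of 2.05 Å for O1-C4 turned out exactly right, which counts as a hit. The closed ring ends the path with a C3-C8 distance of 1.52 Å at the product end of the path and an O1-C4 distance of 1.44 Å.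

How far have the bonds come? A word on terms: charges are IAO charges and bond orders are Wiberg bond orders in the IAO basis, at B3LYP-D3(BJ)/def2-SVP. The saddle point carries a C3-C8 bond order of 0.26 at the transition state and an O1-C4 bond order of 0.35. Among the old bonds it has a C3-N6 bond order of 2.11, a C8-C4 bond order of 1.49 and an N6-O1 bond order of 1.36. C3-C8 has made 26% of its change in bond order, and O1-C4 has made 37% of its change in bond order. On average the two forming bonds stand at 32% of their change in bond order. The blind forecast that the transition state would be early holds: this is an early transition state.

As to charge, partner A has given up 0.05 e of charge at the transition state, and partner B has taken up 0.05 e of charge at the transition state. Turning to the orbitals, the gap from the HOMO of partner A to the LUMO of partner B at B3LYP-D3(BJ)/def2-SVP, 4.7 eV, and the gap from the HOMO of partner B to the LUMO of partner A at B3LYP-D3(BJ)/def2-SVP, 4.7 eV, are about the same.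

Energies come next, and energies are given in free energy (harmonic, 1 M) at ωB97M-V/def2-TZVP//B3LYP-D3(BJ)/def2-SVP in the gas phase and a barrier is counted from the separated molecules, unless something else is named. Bending the two molecules into shape has a price, and the electronic distortion energy of partner B at B3LYP-D3(BJ)/def2-SVP in the gas phase, 6.4 kcal/mol, is smaller than that of partner A, 21.5 kcal/mol. Their contact in that geometry contributes an electronic interaction energy of -20.0 kcal/mol between the two distorted partners at the transition state at B3LYP-D3(BJ)/def2-SVP in the gas phase. Between the two sides of the step the calculation puts a reaction energy of -30.4 kcal/mol in free energy (harmonic, 1 M) between the separate, relaxed molecules of the two sides at ωB97M-V/def2-TZVP//B3LYP-D3(BJ)/def2-SVP in the gas phase.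

That leaves the height you asked about. With the saddle point and the minima on both sides kept as optimised at B3LYP-D3(BJ)/def2-SVP, the barrier in free energy (harmonic, 1 M) above the separated molecules in the gas phase comes to 19.3 kcal/mol at B3LYP-D3(BJ)/def2-SVP, 27.4 kcal/mol at B3LYP/6-31G(d), 23.9 kcal/mol at ωB97X-D/6-311+G(d,p), 26.3 kcal/mol at ωB97X-D/def2-TZVP and 22.8 kcal/mol at ωB97M-V/def2-TZVP. The blind forecast of 23.0 kcal/mol for the barrier in free energy (harmonic, 1 M) above the separated molecules at ωB97M-V/def2-TZVP//B3LYP-D3(BJ)/def2-SVP in the gas phase turned out 0.2 kcal/mol too high, which counts as a hit.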